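Which bonds have to be made and broken in `C=[C:5]1[CH2:9][CH:4]1C(N)(N)N>>C=[CH:5]/[CH:9]=[CH:4]/C(N)(N)N`, and what does the barrier of this step come to in two kinds of calculation?

The class of this step gathers steps that start from one molecule, drawn from two public data sets and recomputed alike, in each of which, as here, a carbon-hydrogen bond forms, a carbon-carbon bond breaks, a carbon-hydrogen bond breaks and a carbon-carbon single bond becomes a double bond. The class takes in which changing bonds share an atom and leaves out all else in a structure; in size the members go up to 10 non-hydrogen atoms.

Take the bonds by their labels: C5-H9 is the one bond to be made, while C9-H9 and C4-C5 are the two to be broken. Reactant and product are isomers. The reactant is a methylenecyclopropane, in which C4, C5 and C9 make up a ring of three carbons. C5 is the ring carbon that carries the exocyclic methylene group through a double bond, and it bears no hydrogen. C9 is a ring methylene carbon, and H9 is one of its two hydrogens. C5 and C9 are directly bonded in the ring, so H9 travels between neighbouring atoms. C4 bears one hydrogen and a substituent carbon outside the ring, and all three amino groups stand on that one carbon. Breaking C4-C5 opens the ring. At the saddle point the reacting atoms form a ring of four atoms. The product is an open-chain conjugated diene in which C4-C9 rises to a double bond, drawn trans. C5 now bears the former H9, while C9 and C4 bear one hydrogen each.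

Gas phase, electronic energies, barriers from the minimum at the reactant end of the path; the geometries come from B3LYP-D3(BJ)/def2-SVP. At M06-2X/def2-TZVP this step's barrier is 77.6 kcal/mol, at ωB97M-V/def2-TZVP 78.9 kcal/mol: a move by +1.3 kcal/mol. Over 309 steps of the class, computed alike, that change has a median of +0.2 kcal/mol; its middle eight tenths run from -1.6 kcal/mol to +1.3 kcal/mol: this step lies at the upper edge of that span. A small median move, +0.2 kcal/mol: the allowance is what to mind; the barrier at ωB97M-V/def2-TZVP of a next step computed alike is estimated by its barrier at M06-2X/def2-TZVP with the class's median added, give or take 1.8 kcal/mol: eight of ten or more of the counted steps lay inside. With nothing added this step's barriers at M06-2X/def2-TZVP and at ωB97M-V/def2-TZVP lie 1.3 kcal/mol apart; once the median is added the distance is 1.1 kcal/mol (the sum: 77.8 kcal/mol): within the allowance. The 309 steps counted include this step.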